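Which bonds have to be made and which broken in `[CH2:6]=[N+:7]=[N-:5].C/[N:3]=[CH:8]/CC(F)(F)F>>C[N:3]1[N:5]=[N:7][CH2:6][C@@H:8]1CC(F)(F)F`? C6-C8 forms and N5-N3 forms. C6 is the methylene carbon of `[CH2:6]=[N+:7]=[N-:5]`, N5 its terminal nitrogen and N7 the nitrogen between them. C8 and N3 are the two ends of the imine double bond in `C/[N:3]=[CH:8]/CC(F)(F)F`; C8 carries the trifluoroethyl group, and N3 carries a methyl group. The two new bonds close a ring of five atoms, N3, N5, N7, C6 and C8, and in `C[N:3]1[N:5]=[N:7][CH2:6][C@@H:8]1CC(F)(F)F` N7 stands between N5 and C6. No bond is drawn as breaking outright. C6-N7 drops to a single bond. C8-N3 drops to a single bond.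

The step drawn here, read from left to right, is a 1,3-dipolar cycloaddition of a diazo compound to an imine.

What has to be known next is the height of the saddle point between the two ends. And height above what, by which method? The question needs a convention at once: unless something else is named, an energy here is an electronic energy at ωB97M-V/def2-TZVP on geometries from B3LYP-D3(BJ)/def2-SVP in the gas phase, and a barrier is counted from the separated molecules. The calculation gives the step a 19.7 kcal/mol barrier in electronic energy above the separated molecules at ωB97M-V/def2-TZVP//B3LYP-D3(BJ)/def2-SVP in the gas phase.

Is there a second place to count from? The two partners also form a complex, which stands at the reactant end of the path. In the calculation, the same saddle point, taken from there, carries a 22.2 kcal/mol barrier in electronic energy above the complex of the two partners at ωB97M-V/def2-TZVP//B3LYP-D3(BJ)/def2-SVP in the gas phase. How far apart do the two zeros lie on the level that produced the geometries? Counted from the complex of the two partners the barrier in electronic energy at B3LYP-D3(BJ)/def2-SVP in the gas phase is 4.5 kcal/mol higher than counted from the separated molecules. Keep basis-set superposition in mind: with a double-zeta basis, partners that sit close use each other's basis functions, so the complex and the saddle point both come out a few kcal/mol too low relative to the separated molecules.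

The zero is one thing to pin down; the method is another. Hold the structures fixed and change only the method: what becomes of the barrier? Keeping the structures of the saddle point and of the minima on both sides as B3LYP-D3(BJ)/def2-SVP gave them, the barrier in electronic energy above the separated molecules in the gas phase is 16.5 kcal/mol at B3LYP-D3(BJ)/def2-SVP, 15.6 kcal/mol at PBE0-D3(BJ)/def2-SVP, 21.6 kcal/mol at ωB97X-D/def2-TZVP and 19.7 kcal/mol at ωB97M-V/def2-TZVP. Each figure still needs a reference point, and the natural one is the level of the geometries themselves. Take two of the others in turn. For one of them, going from B3LYP-D3(BJ)/def2-SVP to PBE0-D3(BJ)/def2-SVP//B3LYP-D3(BJ)/def2-SVP, in electronic energy in the gas phase, moves the barrier, counted from the separated molecules, by 0.9 kcal/mol, which counts as about the same. For another, going from B3LYP-D3(BJ)/def2-SVP to ωB97X-D/def2-TZVP//B3LYP-D3(BJ)/def2-SVP, in electronic energy in the gas phase, raises the barrier, counted from the separated molecules, by 5.1 kcal/mol.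

One question remains: where does the step lead? The path shows a reaction energy in electronic energy between the minima at the two ends of the path at B3LYP-D3(BJ)/def2-SVP in the gas phase that comes to -21.5 kcal/mol. The step has a reaction energy in electronic energy between the minima at the two ends of the path at ωB97M-V/def2-TZVP//B3LYP-D3(BJ)/def2-SVP in the gas phase that comes to -24.7 kcal/mol.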